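`[cH:5]1n(n[c:6]([c:3]1-[c:4]1[n:1]([CH2:2]C=C)c2c(cccc2)[n:8]1)-c1ccc(cc1)Br)-c1ccccc1`
`n1[n:13][n:10]([c:14](-[c:12]2cccnc2)n1)-[c:16]1[cH:15]ccc[c:17]1[N+:11]([O-])=O`

The part that moves is the bond between a pair of rings: C4-C3 in molecule A, `[cH:5]1n(n[c:6]([c:3]1-[c:4]1[n:1]([CH2:2]C=C)c2c(cccc2)[n:8]1)-c1ccc(cc1)Br)-c1ccccc1`, and N10-C16 in molecule B, `n1[n:13][n:10]([c:14](-[c:12]2cccnc2)n1)-[c:16]1[cH:15]ccc[c:17]1[N+:11]([O-])=O`. In each the step is a turn around the bond that joins two aromatic rings, through the plane. Both drawings place a ring atom at each end of the axis, and each of those atoms has a pair of ring neighbours, whose substituents must be read with care. The difference lies in the axis and its rings: in molecule A a carbon of the imidazole part of a benzimidazole meets a carbon of a pyrazole, whereas in molecule B a nitrogen of a tetrazole meets a carbon of a benzene ring. Energies and coordinates were produced by OrbMol v2, a neural network potential.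

Start with molecule A, where C4 lies between the ring nitrogens N1 and N8 of the benzimidazole, and C3 lies between C5 and C6 of the pyrazole. Next to the axis of molecule A, C6 bears an aryl ring, C5 bears a hydrogen, N1 bears a methylene carbon and N8 is bare. The aryl ring on C6 is a bromophenyl group, the methylene carbon belongs to an allyl group, and the pyrazole carries a phenyl ring on its nitrogen beside C5. Going through the plane brings N1 of molecule A past C5 and N8 past C6. H2 sits on the methylene carbon and H5 on C5. On the edge where N1 of molecule A faces C5, the closest contact at the top of the barrier is H2···H5 at 2.05 Å. The twist of one ring against the other of molecule A reads 5° at the top of the barrier, against about 60° in the starting form and about 75° in the final form. The measure is gas-phase electronic energy, from the starting form. The rotation takes a climb of 4.0 kcal/mol to the saddle point for molecule A. One starting conformer of each molecule was followed. The end minus the start of molecule A is 0.7 kcal/mol, too little to call one the lower.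

Turn to molecule B, where N10 lies between C14 and N13 of the tetrazole, and C16 lies between C15 and C17 of the benzene ring. Next to the axis of molecule B, C17 bears a nitro group, C15 bears a hydrogen, C14 bears an aryl ring and N13 is bare. The aryl ring on C14 is a pyridine, attached through C12, and the nitro group is attached through N11. In the flat form of molecule B C14 lines up with C15, and N13 with C17. H15 is the hydrogen on C15. At the top of the barrier, where C14 of molecule B meets C15, C12···H15 is down to 2.35 Å. The twist about N10-C16 of molecule B moves from about 65° through 1° at the top of the barrier to about 70°. A turn about N11-C17 of molecule B comes with the motion, and a turn about C14-C12 of molecule B comes with the motion. Both of these bonds lie on the substituents beside the axis, at C17 and C14. The rotation reaches a saddle point 9.3 kcal/mol above the start for molecule B. The potential stands in for ωB97M-V/def2-TZVPD. The end minus the start of molecule B is 0.4 kcal/mol, too little to call one the lower. One way over the top was located in each molecule, and others may exist.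

Which of the pair has the higher barrier? Molecule B has the higher barrier, 5.3 kcal/mol above that of molecule A. Molecule A carries an allyl group, a phenyl ring and a bromophenyl ring, where molecule B carries a pyridine ring on its tetrazole and a nitro group on its benzene ring. These are different molecules, so a gap in barrier need not come from the axis alone.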